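`Cc1n[n:4](C)[cH:9][cH:3]1`

Question: how does the hydrogen H3 travel from C3 to C9 in `Cc1n[n:4](C)[cH:9][cH:3]1`, and what does the journey cost?

The answer starts with the structures as drawn. The reactant `Cc1[cH:3][cH:9][n:4](C)n1` is a five-membered ring holding two neighbouring nitrogen atoms and three carbon atoms. C3 carries the hydrogen H3 and stands between C9 and the ring carbon that bears a methyl group. C9 carries one hydrogen of its own and is bonded to N4, which bears the other methyl group. In the product `CC1=[C+:3][CH2:9][N:4](C)[N-]1` C9 holds two hydrogens, C3 holds none and is drawn with a positive charge, and the nitrogen next to N4 is drawn with a negative charge. As drawn, C9-H3 forms and C3-H3 breaks. H3, C3 and C9 are the reacting atoms, and they make up a ring of three atoms at the transition state.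

What would one expect from these structures alone? The forecaster reasoned that the hydrogen would have to slide across the bond between C3 and C9 through a bridged arrangement shared by both carbons. It reasoned that the cyclic sextet of the ring would be destroyed and that the product would be a ring with separated charges. The forecaster held that the methyl groups would do little to steady that product. The product should therefore lie high above the reactant, and the transition state was expected to come late and to look like the product. The forecaster pictured the breaking bond as more stretched than the forming bond is closed, so it expected the loss of C3-H3 to run ahead of the making of C9-H3. The two changes were still expected to overlap in a single motion, with no intermediate on the way. The forecaster argued that the lost sextet, the separated charges and the bridged hydrogen would make the barrier very costly.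

Now the path itself, for which two conventions are needed. For the energies, what follows is electronic energy at B3LYP-D3(BJ)/def2-SVP in the gas phase wherever nothing else is named, with each barrier counted from the minimum at the reactant end of the path. For the bonds, by bond order is meant the Wiberg bond order in the IAO basis.

Where does H3 stand near the reactant end of the path? The calculation places it as follows: 5% into the stretch of the path in which the bonds change, the electronic energy at B3LYP-D3(BJ)/def2-SVP in the gas phase stands at 46.8 kcal/mol above the minimum at the reactant end of the path; C9-H3 is 1.74 Å long (bond order 0.05), C3-H3 is 1.14 Å long (0.89). The next thing to look at is the same pair of bonds near the product end, where 98% into that stretch the energy stands at 79.7 kcal/mol; C9-H3 is 1.12 Å long (bond order 0.85), C3-H3 is 1.92 Å long (0.07).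

How high is the top between these two points? The calculation gives a barrier of 82.4 kcal/mol in electronic energy above the minimum at the reactant end of the path at B3LYP-D3(BJ)/def2-SVP in the gas phase. On the same geometries a second method gives a barrier of 80.1 kcal/mol in electronic energy above the minimum at the reactant end of the path at ωB97M-V/def2-TZVP//B3LYP-D3(BJ)/def2-SVP in the gas phase. On the height, the blind forecast of 76.0 kcal/mol for the barrier in electronic energy above the minimum at the reactant end of the path at B3LYP-D3(BJ)/def2-SVP in the gas phase came out 6.4 kcal/mol too low.

Where on the path does the top lie? On this count, the blind forecast that the transition state would be late holds: judged by how far the bond changes have come, the transition state is late. On the course of the path, the forecast that the path would run in one stage holds: the path runs in one stage. On the sequence of the two bonds to H3, the forecast that C3-H3 would change before C9-H3 along the path stays open: the calculation does not settle it.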